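I start from the bonds to be made and broken in `CCO[C:4](=[CH2:2])[N-:1][N+:8]#[C:7]C>>CCO[C:4]1=[N:1][N:8]=[C:7](C)[CH2:2]1`. C7-C2 is the new bond, and it closes the ring. The product as drawn has a ring of five atoms: C4, N1, N8, C7 and C2. Nothing is drawn as breaking outright. C4-C2 drops to a single bond. N1-C4 rises to a double bond. C7-N8 is drawn triple in the reactant and double in the product. The reactant carries a formal minus on N1 and a formal plus on N8, and the product as drawn carries neither.

The step drawn here, read from left to right, is a 1,5-electrocyclisation of an N-vinyl nitrile imine.

Now I fix the structures that every number rests on. The saddle point and the minima on both sides were optimised at B3LYP-D3(BJ)/def2-SVP, and every other level is a single point on those geometries. How high is the barrier at the level of the geometry? What is the energy change across the step? What does each other level give for these two quantities, and how far does each shift?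

Energies are given in electronic energy at B3LYP-D3(BJ)/def2-SVP in the gas phase, unless something else is named, and a barrier is counted from the reactant at its lowest located minimum. The climb to the saddle point comes out as a barrier of 15.7 kcal/mol in electronic energy above the reactant at its lowest located minimum at B3LYP-D3(BJ)/def2-SVP in the gas phase. Across the whole step I find a -43.3 kcal/mol reaction energy in electronic energy between the separate, relaxed molecules of the two sides at B3LYP-D3(BJ)/def2-SVP in the gas phase.

I begin the tour by taking the dispersion term away and keeping the basis set, which brings me to B3LYP/def2-SVP. What is the barrier now? The calculation has a barrier of 17.4 kcal/mol in electronic energy above the reactant at its lowest located minimum at B3LYP/def2-SVP//B3LYP-D3(BJ)/def2-SVP in the gas phase. For the step as a whole I note a -41.8 kcal/mol reaction energy in electronic energy between the separate, relaxed molecules of the two sides at B3LYP/def2-SVP//B3LYP-D3(BJ)/def2-SVP in the gas phase. At B3LYP-D3(BJ)/def2-SVP, in electronic energy, the D3(BJ) dispersion term lowers the barrier, counted from the reactant at its lowest located minimum, by 1.7 kcal/mol.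

Now I put the dispersion term back and change the basis set, which brings me to B3LYP-D3(BJ)/6-31G(d). What does the saddle point cost here? I get a barrier of 13.8 kcal/mol in electronic energy above the reactant at its lowest located minimum at B3LYP-D3(BJ)/6-31G(d)//B3LYP-D3(BJ)/def2-SVP in the gas phase. The two ends of the step are then separated by a -48.2 kcal/mol reaction energy in electronic energy between the separate, relaxed molecules of the two sides at B3LYP-D3(BJ)/6-31G(d)//B3LYP-D3(BJ)/def2-SVP in the gas phase. In electronic energy in the gas phase, the change from B3LYP-D3(BJ)/def2-SVP to B3LYP-D3(BJ)/6-31G(d)//B3LYP-D3(BJ)/def2-SVP lowers the barrier, counted from the reactant at its lowest located minimum, by 1.9 kcal/mol.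

Next I stay with that basis set and turn to M06-2X/6-31G(d). What stands there for the saddle point? This single point yields a barrier of 15.6 kcal/mol in electronic energy above the reactant at its lowest located minimum at M06-2X/6-31G(d)//B3LYP-D3(BJ)/def2-SVP in the gas phase. The ring closure comes with a -53.1 kcal/mol reaction energy in electronic energy between the separate, relaxed molecules of the two sides at M06-2X/6-31G(d)//B3LYP-D3(BJ)/def2-SVP in the gas phase. In electronic energy in the gas phase, the change from B3LYP-D3(BJ)/def2-SVP to M06-2X/6-31G(d)//B3LYP-D3(BJ)/def2-SVP moves the barrier, counted from the reactant at its lowest located minimum, by 0.1 kcal/mol, which counts as about the same.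

Then comes the remaining level, PBE0-D3(BJ)/def2-TZVP, and I ask the same two questions. The saddle point stands at a barrier of 15.0 kcal/mol in electronic energy above the reactant at its lowest located minimum at PBE0-D3(BJ)/def2-TZVP//B3LYP-D3(BJ)/def2-SVP in the gas phase. The step as a whole carries a -49.5 kcal/mol reaction energy in electronic energy between the separate, relaxed molecules of the two sides at PBE0-D3(BJ)/def2-TZVP//B3LYP-D3(BJ)/def2-SVP in the gas phase. In electronic energy in the gas phase, the change from B3LYP-D3(BJ)/def2-SVP to PBE0-D3(BJ)/def2-TZVP//B3LYP-D3(BJ)/def2-SVP moves the barrier, counted from the reactant at its lowest located minimum, by 0.7 kcal/mol, which counts as about the same.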